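`CC[C:8]1=[C:4](C#N)[C@@H:2]2O[C@H:6]1[CH:1]=[CH:3]2>>CC[C:8]#[C:4]C#N.o1[cH:2][cH:3][cH:1][cH:6]1`

`COc1ccccc1[C:8]1=[C:4](C#N)[C@H:2]2O[C@@H:6]1[CH:1]=[CH:3]2>>COc1ccccc1[C:8]#[C:4]C#N.o1[cH:2][cH:3][cH:1][cH:6]1`

Each of the two reactions drawn here, read from left to right, is a retro-Diels-Alder loss of an alkyne from a 7-oxanorbornadiene to a furan.

One group is changed: the ethyl member carries ethyl on C8, and the 2-methoxyphenyl member carries a benzene ring there, joined through one ring carbon, with a methoxy group on the neighbouring ring carbon. The rest of the drawn skeleton is common to both. Each reactant is a bridged bicycle. C2 and C6 are the bridgeheads, and three bridges join them. One bridge is a single oxygen atom. The second is the alkene between C3 and C1, with C3 on C2 and C1 on C6. The third is the alkene between C4 and C8, with C4 on C2 and C8 on C6, and C4 also bears the cyano group.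

Two bonds break in both members, C2-C4 and C6-C8, and no bond forms between atoms that were apart. C8-C4, drawn double in the reactant, is drawn triple in the product. C3-C1 drops to a single bond. C2-C3 rises to a double bond, and so does C1-C6. The changed group therefore stands directly on C8, one end of the breaking bond C6-C8. The products are furan, whose ring holds the oxygen, C2, C3, C1 and C6, and an alkyne with the cyano group on C4 and the ethyl or 2-methoxyphenyl group on C8.

Gaps of 1.0 kcal/mol or less are left uncalled; the level and the medium stay the same throughout: B3LYP-D3(BJ)/def2-SVP, in the gas phase; both kinds of energy rest on the geometries computed at B3LYP-D3(BJ)/def2-SVP, and the harmonic frequencies are computed there too; either member's barrier starts from the reactant at its lowest located minimum; for the free energies every molecule counts as an ideal gas at 1 atm and 298.15 K.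

The ethyl member's barrier stands at 31.7 kcal/mol and the 2-methoxyphenyl member's at 33.4 kcal/mol in electronic energy: the two lie 1.7 kcal/mol apart, and the ethyl member has the lower barrier.

In free energy the barrier is 28.5 kcal/mol for the ethyl member and 30.1 kcal/mol for the 2-methoxyphenyl member; the gap is 1.6 kcal/mol, and the lower barrier is the ethyl member's.

Going from electronic energy to free energy, the barrier of the ethyl member moves by -3.2 kcal/mol, that of the 2-methoxyphenyl member by -3.3 kcal/mol; the gap between the two, counted as the 2-methoxyphenyl member's barrier less the ethyl member's, changes from +1.7 kcal/mol to +1.6 kcal/mol, by 0.1 kcal/mol.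

For the 202 pairs counted in this class, which 157 reactions make up, barriers move by 3.7 kcal/mol in the median, gaps by 0.2 kcal/mol, each taken without its sign; in eight of ten pairs the gap moves by 0.5 kcal/mol at most; counted over the 95 pairs whose gap is called in electronic energy: the same order in free energy in 82, the other order in none, too close to call in 13; the count takes in this pair too.

For a further pair of this class, the gap in free energy is usually found within 0.5 kcal/mol of the gap in electronic energy; against a gap's 0.2 kcal/mol, a barrier's own median move is 3.7 kcal/mol: twice as much or more; what is counted is what the change of the kind of energy does to a pair's gap, not the error of the harmonic treatment.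

This pair's own move of the gap, 0.1 kcal/mol, lies within the 0.5 kcal/mol that covers eight cases of ten; the ethyl member has the lower barrier in electronic energy and in free energy alike: the order holds.

How often such an estimate holds was counted on some computed cases of the class; for further cases it may hold less often.

Outside that comparison, on the same geometries, the more reliable ωB97M-V/def2-TZVP gives electronic barriers of 39.5 kcal/mol for the ethyl member and 40.5 kcal/mol for the 2-methoxyphenyl member.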